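`COC/[CH:4]=[CH:7]/[CH:9]=[CH2:5].COC(=O)C[CH:6]=[O:2]`

Six atoms make up the ring in which the bonds change: C4, C7, C9 and C5 of the diene `COC/[CH:4]=[CH:7]/[CH:9]=[CH2:5]`, and C6 and O2 of the aldehyde `COC(=O)C[CH:6]=[O:2]`. C4 carries the methoxymethyl group, C5 is the methylene end of the diene, and C6 bears the side chain with the ester group. One way of joining the two molecules is `COC/[CH:4]=[CH:7]/[CH:9]=[CH2:5].COC(=O)C[CH:6]=[O:2]>>COC[C@@H:4]1[CH:7]=[CH:9][CH2:5][C@@H:6](CC(=O)OC)[O:2]1`.

In that pairing, which goes by the name meta, C5-C6 and C4-O2 form. The other pairing, ortho, forms C4-C6 and C5-O2 from the same atoms. With either pairing, C7-C9 rises to a double bond, C4-C7 and C5-C9 drop to single bonds, and C6-O2 drops to a single bond. Each pairing then divides once more by name, into exo and endo, and each of these names has its own stereoisomer of the six-membered ring as product. The fork has four branches: exo meta leads to `COC[C@@H]1C=CC[C@@H](CC(=O)OC)O1`, exo ortho to `COC[C@H]1C=CCO[C@@H]1CC(=O)OC`, endo meta to `COC[C@@H]1C=CC[C@H](CC(=O)OC)O1` and endo ortho to `COC[C@H]1C=CCO[C@H]1CC(=O)OC`.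

Three questions are open. How far have the two new bonds come at each transition state? How high is the barrier on each branch? And where along its path does each transition state stand? For the second half of the first question a convention is needed: the bond orders are of Wiberg's kind, in the IAO basis, at B3LYP-D3(BJ)/def2-SVP.

The exo meta transition state has lengths of 2.05 Å for C5-C6 and 2.09 Å for C4-O2 at the transition state of the exo meta path. In terms of progress, C5-C6 has made 47% of its change in bond order, and C4-O2 has made 33% of its change in bond order. Energies now enter the account, and energies are given in electronic energy at ωB97M-V/def2-TZVP//B3LYP-D3(BJ)/def2-SVP in the gas phase and a barrier is counted from the separated molecules, unless something else is named. The calculation places this branch at a 20.9 kcal/mol barrier in electronic energy above the separated molecules at ωB97M-V/def2-TZVP//B3LYP-D3(BJ)/def2-SVP in the gas phase on the exo meta path. For the whole reaction the same branch comes to a reaction energy of -29.6 kcal/mol in electronic energy between the separate, relaxed molecules of the two sides at ωB97M-V/def2-TZVP//B3LYP-D3(BJ)/def2-SVP in the gas phase on the exo meta path.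

Turning to the exo ortho branch, the optimised structure has lengths of 2.09 Å for C4-C6 and 2.00 Å for C5-O2 at the transition state of the exo ortho path. Along this branch, C4-C6 has made 46% of its change in bond order, and C5-O2 has made 38% of its change in bond order. This branch has a 24.6 kcal/mol barrier in electronic energy above the separated molecules at ωB97M-V/def2-TZVP//B3LYP-D3(BJ)/def2-SVP in the gas phase on the exo ortho path. Its product side gives a reaction energy of -28.9 kcal/mol in electronic energy between the separate, relaxed molecules of the two sides at ωB97M-V/def2-TZVP//B3LYP-D3(BJ)/def2-SVP in the gas phase on the exo ortho path.

On the endo meta branch the new bonds are again C5-C6 and C4-O2. Its saddle point shows lengths of 2.02 Å for C5-C6 and 2.11 Å for C4-O2 at the transition state of the endo meta path. Here C5-C6 has made 48% of its change in bond order, and C4-O2 has made 32% of its change in bond order. The computed height is a 20.2 kcal/mol barrier in electronic energy above the separated molecules at ωB97M-V/def2-TZVP//B3LYP-D3(BJ)/def2-SVP in the gas phase on the endo meta path. The reaction as a whole comes out at a reaction energy of -30.1 kcal/mol in electronic energy between the separate, relaxed molecules of the two sides at ωB97M-V/def2-TZVP//B3LYP-D3(BJ)/def2-SVP in the gas phase on the endo meta path.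

The endo ortho branch forms C4-C6 and C5-O2 once more, and its transition state has lengths of 2.08 Å for C4-C6 and 1.99 Å for C5-O2 at the transition state of the endo ortho path. On this branch, C4-C6 has made 46% of its change in bond order, and C5-O2 has made 39% of its change in bond order. The calculation assigns it a 21.6 kcal/mol barrier in electronic energy above the separated molecules at ωB97M-V/def2-TZVP//B3LYP-D3(BJ)/def2-SVP in the gas phase on the endo ortho path. Its reaction comes to a reaction energy of -29.5 kcal/mol in electronic energy between the separate, relaxed molecules of the two sides at ωB97M-V/def2-TZVP//B3LYP-D3(BJ)/def2-SVP in the gas phase on the endo ortho path.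

With the four barriers in hand, the two meta branches come up for comparison. The barrier in electronic energy above the separated molecules at ωB97M-V/def2-TZVP//B3LYP-D3(BJ)/def2-SVP in the gas phase of the endo meta path and that of the exo meta path lie 0.7 kcal/mol apart, which counts as about the same. For this pair the verdict is plain: the endo meta path and the exo meta path lie too close to name a winner. The two ortho branches can be set side by side as well: the barrier in electronic energy above the separated molecules at ωB97M-V/def2-TZVP//B3LYP-D3(BJ)/def2-SVP in the gas phase on the endo ortho path, 21.6 kcal/mol, is lower than that on the exo ortho path, 24.6 kcal/mol. Across the pairings, the barrier in electronic energy above the separated molecules at ωB97M-V/def2-TZVP//B3LYP-D3(BJ)/def2-SVP in the gas phase on the exo meta path, 20.9 kcal/mol, and that on the endo ortho path, 21.6 kcal/mol, are about the same. The endo branches compare directly too: going from the endo ortho path to the endo meta path lowers the barrier in electronic energy above the separated molecules at ωB97M-V/def2-TZVP//B3LYP-D3(BJ)/def2-SVP in the gas phase by 1.4 kcal/mol, from 21.6 kcal/mol to 20.2 kcal/mol. Over the whole fork, the highest barrier in electronic energy above the separated molecules at ωB97M-V/def2-TZVP//B3LYP-D3(BJ)/def2-SVP in the gas phase in the series is 24.6 kcal/mol, on the exo ortho path. The four barriers show a range of 4.4 kcal/mol between the lowest and the highest value of the barrier in electronic energy above the separated molecules at ωB97M-V/def2-TZVP//B3LYP-D3(BJ)/def2-SVP in the gas phase in the series.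

That leaves the place of each transition state along its path. For the two exo branches, the transition state of the exo meta path is central, and the transition state of the exo ortho path is central. For the endo pair, the transition state of the endo ortho path is central, and the transition state of the endo meta path is early. Which of the two new bonds has come further on the endo meta branch? In the calculation, at the transition state of the endo meta path, C4-O2 is less advanced than C5-C6.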